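`C/[CH:5]=[CH:3]/[CH:1]=[CH2:2].O=C[C:9](Br)=[CH2:8]>>C[C@H:5]1[CH:3]=[CH:1][CH2:2][C@:9](Br)(C=O)[CH2:8]1`

`C1CC1/[CH:5]=[CH:3]/[CH:1]=[CH2:2].O=C[C:9](Br)=[CH2:8]>>O=C[C@:9]1(Br)[CH2:2][CH:1]=[CH:3][C@@H:5](C2CC2)[CH2:8]1`

The pair shown is made of two reactions of a single class: from left to right as drawn, a Diels-Alder reaction each time.

The single change between the two reactions sits on C5: the methyl member has a methyl group there, the cyclopropyl member a cyclopropyl group. On the left-hand side of each reaction stand two separate molecules. One is the diene, whose carbons C2, C1, C3 and C5 run in a row, with a double bond C2-C1 and a double bond C3-C5. The other is the dienophile, in which C9 bears a bromine atom and a formyl group and is joined by a double bond to the methylene end C8. On the right-hand side of each reaction stands one molecule with a six-membered ring. Its ring runs C2, C1, C3, C5, C8, C9 and back to C2. Two bonds are new there: C2-C9 forms and C5-C8 forms. Three double bonds are gone: C2-C1 drops to a single bond, C3-C5 drops to a single bond, and C9-C8 drops to a single bond. C1-C3 rises to a double bond, the one double bond of the ring. The changed group stands directly on an atom whose bonds change, on both sides: on the left at the end of the diene, on C5 of the C3-C5 double bond, and on the right on the ring carbon C5, bonded to C3 and to C8.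

What is compared throughout is the electronic reaction energy in the gas phase; reaction energies are ranked with their signs, the more negative being the lower, and not ranked at 1.0 kcal/mol or less apart; for both members the reaction energy is taken between the separate, relaxed molecules of the two sides, right-hand side less left-hand side; the same structures, those optimised at B3LYP-D3(BJ)/def2-SVP, are used at both levels.

Taken at B3LYP-D3(BJ)/def2-SVP, the reaction energy is -46.4 kcal/mol in the methyl member's case and -45.1 kcal/mol in the cyclopropyl member's: the methyl member is lower in reaction energy by 1.3 kcal/mol.

At B3LYP-D3(BJ)/def2-TZVP the methyl member shows a reaction energy of -38.9 kcal/mol, the cyclopropyl member one of -37.5 kcal/mol: the methyl member is lower in reaction energy by 1.4 kcal/mol.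

On paper, the cyclopropyl member's reaction forwards and the methyl member's backwards add up to an exchange, whose energy is the cyclopropyl member's reaction energy less the methyl member's.

The shifts from B3LYP-D3(BJ)/def2-SVP to B3LYP-D3(BJ)/def2-TZVP are +7.5 kcal/mol (the methyl member) and +7.6 kcal/mol (the cyclopropyl member); the difference between the two changes by 0.1 kcal/mol, from +1.3 kcal/mol to +1.4 kcal/mol.

For this class the count runs over 3,580 pairs, which draw on 3,825 reactions: the median sizes are 7.7 kcal/mol for the shift of a reaction energy and 0.4 kcal/mol for the change of a difference; in eight pairs out of ten the change stays at 0.9 kcal/mol or less; for the 2,304 pairs that can be ranked at B3LYP-D3(BJ)/def2-SVP, the ranking at B3LYP-D3(BJ)/def2-TZVP is the same in 2,049, reversed in 27 and too close to call in 228; that count includes this pair.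

For one more pair from the class, the difference at B3LYP-D3(BJ)/def2-SVP serves as the estimate at B3LYP-D3(BJ)/def2-TZVP, to within 0.9 kcal/mol eight times out of ten; the lower member stays the lower in 2,049 of 2,304 pairs that can be ranked; one reaction energy alone shifts by 7.7 kcal/mol in the median, at least double the 0.4 kcal/mol of a difference; what is measured is the change of level, not the error of either level.

The rule, applied to this pair, misses by 0.1 kcal/mol, within the 0.9 kcal/mol allowed; and the methyl member keeps the lower reaction energy from B3LYP-D3(BJ)/def2-SVP to B3LYP-D3(BJ)/def2-TZVP.

How often such an estimate holds was counted on some computed cases of the class; for further cases it may hold less often.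

The reaction energies are better taken from ωB97M-V/def2-TZVP, which on the same geometries gives -47.7 kcal/mol for the methyl member and -47.2 kcal/mol for the cyclopropyl member.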